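`[CH2:4](c1cnccc1)[c:6]1[n:3](-[c:8]2[c:2]([Cl:1])c(cc[cH:5]2)C(F)(F)F)[n:9]nn1`

The bond N3-C8 is the part that moves, and it ties a tetrazole to a benzene ring in this molecule: `[CH2:4](c1cnccc1)[c:6]1[n:3](-[c:8]2[c:2]([Cl:1])c(cc[cH:5]2)C(F)(F)F)[n:9]nn1`. No bond forms or breaks: this is a biaryl-type turn through the plane. A pyridine ring hangs from the methylene carbon on C6, and a trifluoromethyl group sits on the benzene carbon beside C2. Around N3-C8, C2 bears a chlorine, C5 bears a hydrogen, C6 bears a methylene carbon and N9 is bare. OrbMol v2 (a neural network potential) produced both geometries and energies. In the flat form C6 lines up with C5, and N9 with C2. A second flat form, C6 beside C2, was left out.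

Working from the drawing alone, the forecaster judged this the easier way through the plane, with the demanding side of each ring facing the undemanding side of the other. The passage still did not look cheap: the tetrazole splayed its outer bonds and eased some contact, yet the methylene group pressed on H5 and had to bend away, perhaps swinging its pyridyl arm out of the plane. Chlorine against N9 looked tight and electrostatically unpleasant, as two electron-rich regions met, and the neighbouring trifluoromethyl group seemed to stop the chlorine from leaning away freely. Conjugation offered little repayment, given an electron-poor tetrazole and an aryl ring carrying withdrawing groups. With groups flanking the bond, the forecaster pictured a strongly twisted minimum, kept just short of perpendicular by weak leftover conjugation and perhaps a touch between a methylene hydrogen and the aryl ring. The barrier was placed somewhat above that of a simple biaryl with a single ortho group, on account of the added lone-pair repulsion.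

How far does the tetrazole swing? The twist about N3-C8 goes from about 70° in the first minimum to 0° at the saddle point and to about 75° in the second minimum. The guess of 76° for the twist at the start was about 6° too wide. At the saddle point the dihedral angle C6-N3-C8-C2 comes to 180°. How tight does the passage get? Where C6 passes C5, the nearest approach is H4···H5 at 1.97 Å. At the saddle point, where N9 meets C2, N9···Cl1 is down to 2.80 Å. What happens to the bond itself and the angle beside it? N3-C8 measures 1.43 Å at the saddle, against 1.42 Å in the first minimum and 1.42 Å in the second minimum. The angle N3-C8-C5 is 119° in the first minimum, 117° at the saddle and 119° in the second minimum. And what does the passage cost? Barriers start from the starting form, in gas-phase electronic energy, unless said otherwise. The turn takes a climb of 14.3 kcal/mol in electronic energy to the saddle point, with 15.1 kcal/mol as the free energy of activation at 298 K (Grimme's treatment of low modes). A single initial conformer stands behind the barrier. For the barrier in electronic energy the guess stood at 7.0 kcal/mol, 7.3 kcal/mol too low. The potential approximates ωB97M-V with def2-TZVPD. The end minus the start comes to 0.3 kcal/mol in electronic energy, and the two count as level. The free energy of the step at 298 K comes to 0.4 kcal/mol.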